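`COC(=O)[N-:4]/[N+:9](C)=[N:1]/C.FC(F)(F)[C:5]#[C:8]C(F)(F)F`

How high is the barrier of this step, and what does each of its numbers count?

Let us begin with the drawing. N4 carries the ester group and a formal negative charge. N9, in the middle of the nitrogen chain, carries a methyl group and a formal positive charge, and N1 at the far end carries a second methyl group. Across the triple bond, C5 and C8 each carry a trifluoromethyl group. Here is the step as drawn: `COC(=O)[N-:4]/[N+:9](C)=[N:1]/C.FC(F)(F)[C:5]#[C:8]C(F)(F)F>>COC(=O)[N:4]1[N:9](C)[N:1](C)[C:5](C(F)(F)F)=[C:8]1C(F)(F)F`. As drawn, from left to right, this step is a 1,3-dipolar cycloaddition of an azimine to an alkyne. Two new bonds, N1-C5 and N4-C8, form, and the product holds a ring of five atoms. C5-C8 goes from a triple to a double bond, and N1-N9 drops to a single bond.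

The forecaster thought the ester group on N4 would temper the nucleophilicity of that end. The forecaster reasoned that the nitrogen chain would still have a high-lying occupied orbital, and that the trifluoromethyl groups would pull the empty orbital of the alkyne down. It concluded that this pairing should ease the addition. The forecaster argued that trading the triple bond for a double bond and two new sigma bonds should be favourable, and that erasing the charge separation should help too. It expected repulsion among the lone pairs of the three adjacent ring nitrogens to work against this, along with the loss of delocalization in the dipole.

Now for numbers. Throughout, energies are given in electronic energy at ωB97M-V/def2-TZVP//B3LYP-D3(BJ)/def2-SVP in the gas phase, unless something else is named, and a barrier is counted from the separated molecules. For the bare electronic energy, the calculation gives a barrier of 5.2 kcal/mol in electronic energy above the separated molecules at ωB97M-V/def2-TZVP//B3LYP-D3(BJ)/def2-SVP in the gas phase. The blind forecast of 13.0 kcal/mol for the barrier in electronic energy above the separated molecules at ωB97M-V/def2-TZVP//B3LYP-D3(BJ)/def2-SVP in the gas phase lies 7.8 kcal/mol over the calculated value.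

With zero-point energy included, the saddle point stands at a barrier of 6.3 kcal/mol in electronic energy with zero-point energy above the separated molecules at ωB97M-V/def2-TZVP//B3LYP-D3(BJ)/def2-SVP in the gas phase. Enthalpy shows a barrier of 5.8 kcal/mol in enthalpy above the separated molecules at ωB97M-V/def2-TZVP//B3LYP-D3(BJ)/def2-SVP in the gas phase. The next kind, free energy, has a barrier of 20.5 kcal/mol in free energy (harmonic, 1 atm) above the separated molecules at ωB97M-V/def2-TZVP//B3LYP-D3(BJ)/def2-SVP in the gas phase. Grimme's treatment of the low modes has a barrier of 20.6 kcal/mol in free energy (low modes after Grimme, 1 atm) above the separated molecules at ωB97M-V/def2-TZVP//B3LYP-D3(BJ)/def2-SVP in the gas phase.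

The standard state says at which concentration or pressure each molecule is counted, and for dissolved molecules that means a fixed molar concentration instead of a fixed gas pressure. The harmonic free energy at that state comes to a barrier of 18.6 kcal/mol in free energy (harmonic, 1 M) above the separated molecules at ωB97M-V/def2-TZVP//B3LYP-D3(BJ)/def2-SVP in the gas phase. With the low modes after Grimme, the figure is a barrier of 18.7 kcal/mol in free energy (low modes after Grimme, 1 M) above the separated molecules at ωB97M-V/def2-TZVP//B3LYP-D3(BJ)/def2-SVP in the gas phase.

Every number so far counts from the separated molecules. A second start gives a barrier of 12.0 kcal/mol in electronic energy above the complex of the two partners at ωB97M-V/def2-TZVP//B3LYP-D3(BJ)/def2-SVP in the gas phase. In free energy, the same start gives a barrier of 15.6 kcal/mol in free energy (harmonic, 1 atm) above the complex of the two partners at ωB97M-V/def2-TZVP//B3LYP-D3(BJ)/def2-SVP in the gas phase. Counted from the complex of the two partners the barrier in electronic energy at B3LYP-D3(BJ)/def2-SVP in the gas phase is 10.5 kcal/mol higher than counted from the separated molecules. Keep basis-set superposition in mind: with a double-zeta basis, partners that sit close use each other's basis functions, so the complex and the saddle point both come out a few kcal/mol too low relative to the separated molecules.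

Now to where the step leads. The step has a -69.4 kcal/mol reaction energy in electronic energy between the separate, relaxed molecules of the two sides at ωB97M-V/def2-TZVP//B3LYP-D3(BJ)/def2-SVP in the gas phase. The blind forecast of -58.0 kcal/mol for the reaction energy in electronic energy between the separate, relaxed molecules of the two sides at ωB97M-V/def2-TZVP//B3LYP-D3(BJ)/def2-SVP in the gas phase lies 11.4 kcal/mol over the calculated value. The path has a -62.5 kcal/mol reaction energy in electronic energy between the minima at the two ends of the path at ωB97M-V/def2-TZVP//B3LYP-D3(BJ)/def2-SVP in the gas phase. The optimisation gives a -60.9 kcal/mol reaction energy in electronic energy between the minima at the two ends of the path at B3LYP-D3(BJ)/def2-SVP in the gas phase.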